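`[CH2:1]=[CH:8][CH:9]=[CH2:2].C[N:5]=[O:4]`

You asked: when the group on C1 of the diene is varied across twelve additions to the same nitroso partner, what changes along with the barrier?

Start with the ring of atoms in which the bonds change. At the transition state it holds six atoms: C1, C8, C9, C2, O4 and N5. The hydrogen member shows it plainly, `[CH2:1]=[CH:8][CH:9]=[CH2:2].C[N:5]=[O:4]>>C[N:5]1[CH2:1][CH:8]=[CH:9][CH2:2][O:4]1`. Two new bonds appear, C1-N5 and C2-O4. Around them the drawn structures rearrange: C8-C9 rises to a double bond, C1-C8 drops to a single bond, C9-C2 drops to a single bond, and N5-O4 drops to a single bond. Nothing breaks outright, and nitrogen and oxygen stay joined in the product. Every member shares this scheme, and every member has the same partner, `C[N:5]=[O:4]`, with its methyl group on N5.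

Now look at what differs. The varied group sits directly on C1, one of the two atoms of the new carbon-nitrogen bond. At the other end of the diene, C2 is a plain methylene end in all twelve members. In the hydrogen member C1 is a methylene end as well, and the two ends of the diene look alike as drawn. Everywhere else the two ends differ.

The members sort by the atom that the group bonds to C1 through. Five groups bond through carbon: methyl, cyclopropyl, 2-thienyl, acetyl and cyano. Among these, the cyclopropyl diene `[CH2:2]=[CH:9]/[CH:8]=[CH:1]/C1CC1` carries a ring of three carbons, and the 2-thienyl diene `[CH2:2]=[CH:9]/[CH:8]=[CH:1]/c1cccs1` a ring of five atoms with a sulfur in it. In the acetyl and cyano members, the atom on C1 carries a multiple bond to oxygen or nitrogen. Three groups are single halogen atoms: fluoro, chloro and bromo. One group each bonds through oxygen (acetoxy), sulfur (ethylthio) and nitrogen (nitro), and the hydrogen member has no group at all.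

That leaves several open questions. How high is each barrier? Which quantity moves with it from member to member? And how far have the two new bonds come at the transition state?

Before any energy, one convention: barriers are counted from the separated molecules; unless something else is named they are given in electronic energy, in the gas phase, at ωB97M-V/def2-TZVP//B3LYP-D3(BJ)/def2-SVP. Over all twelve members, the calculation gives a range of 5.0 kcal/mol between the lowest and the highest value of the barrier in electronic energy above the separated molecules at ωB97M-V/def2-TZVP//B3LYP-D3(BJ)/def2-SVP in the gas phase in the series. The highest barrier in electronic energy above the separated molecules at ωB97M-V/def2-TZVP//B3LYP-D3(BJ)/def2-SVP in the gas phase in the series is 16.6 kcal/mol, for the cyano member. Now set neighbours side by side. For the group bonded through oxygen, beside the bare hydrogen, the barrier in electronic energy above the separated molecules at ωB97M-V/def2-TZVP//B3LYP-D3(BJ)/def2-SVP in the gas phase for the acetoxy member, 11.8 kcal/mol, is lower than that for the hydrogen member, 13.8 kcal/mol. Next, a halogen beside a group bonded through carbon: the barrier in electronic energy above the separated molecules at ωB97M-V/def2-TZVP//B3LYP-D3(BJ)/def2-SVP in the gas phase for the bromo member, 13.7 kcal/mol, and that for the acetyl member, 13.9 kcal/mol, are about the same. Another such pair has chlorine and the methyl group: the barrier in electronic energy above the separated molecules at ωB97M-V/def2-TZVP//B3LYP-D3(BJ)/def2-SVP in the gas phase for the chloro member, 13.6 kcal/mol, is higher than that for the methyl member, 12.4 kcal/mol. For the groups bonded through sulfur and nitrogen, the barrier in electronic energy above the separated molecules at ωB97M-V/def2-TZVP//B3LYP-D3(BJ)/def2-SVP in the gas phase for the nitro member, 14.6 kcal/mol, is higher than that for the ethylthio member, 12.8 kcal/mol. With a ring on C1 in both members, the barrier in electronic energy above the separated molecules at ωB97M-V/def2-TZVP//B3LYP-D3(BJ)/def2-SVP in the gas phase for the cyclopropyl member, 12.8 kcal/mol, is lower than that for the 2-thienyl member, 14.6 kcal/mol. That leaves a barrier of 11.6 kcal/mol in electronic energy above the separated molecules at ωB97M-V/def2-TZVP//B3LYP-D3(BJ)/def2-SVP in the gas phase for the fluoro member.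

Take the other quantities one at a time, beginning with the energy of the whole change, in which two molecules become one. In rising order of the reaction energy in electronic energy between the separate, relaxed molecules of the two sides at ωB97M-V/def2-TZVP//B3LYP-D3(BJ)/def2-SVP in the gas phase: the fluoro member, -40.5 kcal/mol, and the bromo member, -40.1 kcal/mol, about the same; the chloro member, -38.7 kcal/mol, and the acetoxy member, -38.2 kcal/mol, about the same; the hydrogen member, -35.2 kcal/mol, and the nitro member, -34.9 kcal/mol, and the ethylthio member, -34.4 kcal/mol, about the same; the 2-thienyl member, -32.6 kcal/mol, and the acetyl member, -32.4 kcal/mol, and the methyl member, -31.9 kcal/mol, about the same; the cyano member, -30.6 kcal/mol, and the cyclopropyl member, -30.6 kcal/mol, about the same. Does the reaction energy go along with the barrier here? Among the twelve members, in twenty-three of the thirty-one pairs that differ in both, the lower barrier in electronic energy above the separated molecules at ωB97M-V/def2-TZVP//B3LYP-D3(BJ)/def2-SVP in the gas phase goes with the lower reaction energy between the separate, relaxed molecules of the two sides, in the other eight with the higher: the two do not go one way together; in six further pairs the barrier differs though the reaction energy does not.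

Now the two new bonds. By bond order is meant the Wiberg bond order in the IAO basis, at B3LYP-D3(BJ)/def2-SVP. How far along the path does the saddle point lie? The transition state is early in all twelve members. Which of the two new bonds has come further? C1-N5 is further along than C2-O4 at the transition state of the hydrogen member, and C1-N5 is further along than C2-O4 at the transition state of the cyano member. How much of the change has happened by then? The two forming bonds have made 27% of their change in bond order on average at the transition state of the fluoro member, and the two forming bonds have made 35% of their change in bond order on average at the transition state of the cyano member. How evenly do the two bonds change? The optimised structures carry a synchronicity of 0.49 at the transition state of the hydrogen member and a synchronicity of 0.55 at the transition state of the 2-thienyl member.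

Last come the distances, beginning with the bond that touches the varied group. The saddle points contain C1-N5 measuring 1.95 Å at the transition state of the fluoro member, C1-N5 measuring 1.92 Å at the transition state of the acetoxy member and C1-N5 measuring 1.90 Å at the transition state of the ethylthio member. Beside them stand C1-N5 measuring 1.86 Å at the transition state of the nitro member and C1-N5 measuring 1.85 Å at the transition state of the cyano member. Does the C1-N5 distance at the transition state go along with the barrier?

Among the twelve members, in every pair that differs in both, the lower barrier in electronic energy above the separated molecules at ωB97M-V/def2-TZVP//B3LYP-D3(BJ)/def2-SVP in the gas phase goes with the longer C1-N5 distance at the transition state; in twelve further pairs the barrier differs though that distance does not.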